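`[CH:1]#[N+:3][NH-:9].c1coc([C:7]#[N:2])n1`

Student: What happens when these two molecules join, and how high is the barrier?

Tutor: Start with the ring of five atoms in which the bonds change, C1, N3, N9, C7 and N2, and with the reaction as drawn: `[CH:1]#[N+:3][NH-:9].c1coc([C:7]#[N:2])n1>>c1coc(-[c:7]2[nH:9][n:3][cH:1][n:2]2)n1`. As drawn, from left to right, this step is a 1,3-dipolar cycloaddition of a nitrile imine to a nitrile. Partner A is `[CH:1]#[N+:3][NH-:9]`, which bears C1, N3 and N9, and partner B is `[N:2]#[C:7]c1ncco1`, which bears N2 and C7.

Now read the structures. In partner A, C1 carries a hydrogen and is triply bonded to N3, which has a formal positive charge. N3 is joined to N9, which carries a hydrogen and a formal negative charge. In partner B, C7 is triply bonded to N2, and C7 also carries a five-membered ring holding oxygen and nitrogen. To reach the product, C1-N2 forms and N9-C7 forms. That leaves several open questions. How long is each new contact at the transition state? How far has each bond come? Which partner gives electrons to the other? What does it cost to bend each partner into shape? How high is the barrier, and where does the step end?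

Begin with the lengths. The optimised saddle point has 2.33 Å for C1-N2 and 2.14 Å for N9-C7 at the transition state. The finished ring then has C1-N2 at 1.36 Å at the product end of the path and N9-C7 at 1.36 Å.

Bond orders come next. The bond orders are of Wiberg's kind, in the IAO basis and the charges are IAO charges, at B3LYP-D3(BJ)/def2-SVP. The two new bonds stand at a bond order of 0.21 for C1-N2 at the transition state and a bond order of 0.26 for N9-C7. On average the two forming bonds stand at 18% of their change in bond order. N9-C7 and C1-N2 are about equally far along at the transition state, and the transition state is early. The path runs in one stage. Among the bonds already present, the saddle point carries a bond order of 1.44 for N3-N9 at the transition state, a bond order of 2.20 for C1-N3 and a bond order of 2.56 for N2-C7.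

Now follow the electrons. In the calculation, partner A has given up 0.14 e of charge at the transition state, and partner B has taken up 0.14 e of charge at the transition state. Among the orbitals, the gap from the HOMO of partner A to the LUMO of partner B at B3LYP-D3(BJ)/def2-SVP, 4.5 eV, is smaller than the gap from the HOMO of partner B to the LUMO of partner A at B3LYP-D3(BJ)/def2-SVP, 7.0 eV.

Bending the partners into shape has its price. What follows is electronic energy at ωB97M-V/def2-TZVP on geometries from B3LYP-D3(BJ)/def2-SVP in the gas phase wherever nothing else is named, with each barrier counted from the complex of the two partners. The electronic distortion energy of partner A at B3LYP-D3(BJ)/def2-SVP in the gas phase, 12.4 kcal/mol, is larger than that of partner B, 6.1 kcal/mol. Set against that cost stands an electronic interaction energy of -14.2 kcal/mol between the two distorted partners at the transition state at B3LYP-D3(BJ)/def2-SVP in the gas phase.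

Now the climb itself. The calculation gives a 10.3 kcal/mol barrier in electronic energy above the complex of the two partners at ωB97M-V/def2-TZVP//B3LYP-D3(BJ)/def2-SVP in the gas phase. The step ends with a reaction energy in electronic energy between the minima at the two ends of the path at ωB97M-V/def2-TZVP//B3LYP-D3(BJ)/def2-SVP in the gas phase that comes to -87.5 kcal/mol.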